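The first reaction is drawn as `C=[C:5](/[N:3]=[N:6]/N)[O:8]C>>C=[C:5]=[N:3][N:6](N)[O:8]C`, and the second reaction as `O=CC1C[CH2:11][CH2:1][NH:2]1>>[H]/[C-:1]=[NH+:2]/C(C=O)C[CH3:11]`. How close do the barrier of the methoxy shift along the nitrogen chain and the barrier of the opening of the aldehyde-bearing nitrogen ring lie, in electronic energy and in free energy?

The reactant of the first reaction is `C=[C:5](/[N:3]=[N:6]/N)[O:8]C`, an open-chain molecule with seven heavy atoms. Its carbon C5 carries three groups: a terminal methylene group joined by a double bond, a methoxy group bound through O8, and a chain of three nitrogen atoms bound through N3. That chain runs from N3 through a double bond to N6, and N6 carries an amino group at the end of the chain. The molecule therefore holds two carbon or nitrogen double bonds, one at each side of N3's link to C5. Four atoms take part in the change: C5, N3, N6 and O8. The oxygen O8 leaves C5 and binds to N6, so the methoxy group crosses the one atom, N3, that stands between its old and its new partner. C5-O8 breaks and O8-N6 forms, which makes one bond lost and one bond new. In the same step N3-N6 drops to a single bond and C5-N3 rises to a double bond. At the transition state the reacting atoms form a ring of four atoms. The methyl group travels with O8, and the methylene group stays on C5. Every hydrogen stays on the atom that held it: two on the methylene carbon, three on the methyl carbon and two on the amino nitrogen. The right side of the drawing shows `C=[C:5]=[N:3][N:6](N)[O:8]C`. Its carbon chain ends in two adjacent double bonds, from the methylene carbon to C5 and from C5 to N3. N3 is now bound to C5 and N6 alone, while N6 has three single bonds, to N3, to the amino nitrogen and to O8. A nitrogen-oxygen bond stands at the end that was absent at the start, and the nitrogen-nitrogen double bond of the reactant is gone.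

The reactant of the second reaction is `O=CC1C[CH2:11][CH2:1][NH:2]1`, a saturated five-membered ring of four carbon atoms and one nitrogen atom, N2. The ring runs from N2 through C1 and C11, then through a further methylene carbon to the ring carbon that bears the aldehyde group, and that carbon closes back onto N2. N2 carries one hydrogen. C1 carries two hydrogens, one of them named H1. The one double bond of the molecule is the carbon-oxygen bond of the aldehyde group, which takes no part in the change. C1-C11 breaks, and the ring opens. The hydrogen H1 moves in the same step: C1-H1 breaks and C11-H1 forms. One bond forms here and two break. C1-N2 rises to a double bond. At the transition state three of the four named atoms, C1, C11 and H1, form a ring, and C1-N2 lies outside it. The right side of the drawing shows `[H]/[C-:1]=[NH+:2]/C(C=O)C[CH3:11]`, an open-chain molecule. C11 is now the methyl end of an ethyl arm, with three hydrogens that include the former H1, and that arm hangs on the carbon bearing the aldehyde group. C1 has kept one hydrogen, and its one remaining heavy neighbour is N2. N2 has kept its hydrogen and its bond to the aldehyde-bearing carbon. The drawing places a formal minus charge on C1 and a formal plus charge on N2, and the reactant carries no formal charges.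

The two drawings share a few features. Each starts from one neutral molecule and ends as one neutral molecule, and in each a carbon-nitrogen single bond ends as a double bond. They part in much else. The first reaction holds three nitrogen atoms in a chain and the second reaction one nitrogen atom in a ring. The first reaction moves a whole methoxy group from carbon to nitrogen and stays an open chain throughout, whereas the second reaction moves one hydrogen from carbon to carbon and loses its ring. The oxygen of the first reaction sits at the changing bonds, and the oxygen of the second reaction sits in a group away from them. The product of the first reaction is drawn without formal charges, and the product of the second reaction with two opposite ones.

Read against the drawings, one or more of the bonds that form or break in the second reaction end at a hydrogen atom, in the first reaction none does; both start from one molecule and end as one; the two are paired because their electronic barriers lie within 5.0 kcal/mol, their heavy atoms within three, they share no molecule and are not of one class. Each drawing describes one path, from the molecule on its left to the molecule on its right. Each barrier is counted from the minimum at the reactant end of the path; all stand at ωB97M-V/def2-TZVP on geometries from B3LYP-D3(BJ)/def2-SVP in the gas phase. Zero-point and thermal terms come from a frequency calculation at B3LYP-D3(BJ)/def2-SVP, at 298.15 K. For the first reaction, in kcal/mol: 78.7 in electronic energy, 75.6 with zero-point energy, 75.7 as an enthalpy, 75.1 as a free energy (harmonic, 1 atm), 75.5 as a free energy (low modes after Grimme, 1 M). For the second reaction, in kcal/mol: 79.4 in electronic energy, 74.5 with zero-point energy, 74.7 as an enthalpy, 74.8 as a free energy (harmonic, 1 atm), 74.5 as a free energy (low modes after Grimme, 1 M). A move of the standard state from 1 atm to 1 M changes neither free-energy barrier: one species goes in and one saddle point comes out in each reaction. The low modes' treatment after Grimme moves the first reaction's barrier by +0.4 and the second's by -0.3 kcal/mol in the last step, apart from the standard state. The two barriers lie within 1.0 kcal/mol of each other at both ends of the series, in electronic energy and in free energy (low modes after Grimme, 1 M). Step by step, the first reaction's barrier less the second's changes by +1.8 with zero-point energy, by -0.1 on the way to enthalpy, by -0.7 on the way to free energy and by +0.7 kcal/mol in the last step: together +1.7 kcal/mol, from -0.7 kcal/mol in electronic energy to +1.0 kcal/mol in free energy (low modes after Grimme, 1 M); a plus raises the first reaction's barrier against the second's. Of the four steps zero-point energy moves the gap most; in 74 of every 100 pairs of this kind (a hydrogen at the changing bonds in one reaction alone; both from one molecule to one) drawn as this one is, computed alike, in which one step leads at all, the same step leads; the parts of zero-point energy and of the step to free energy have opposite signs. Adding zero-point energy moves the second reaction's barrier by -4.9 and the first reaction's by -3.1 kcal/mol: the second reaction's step is the lower by 1.8 kcal/mol.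

C1-H1 sits in the second reaction on the ring carbon C1, which is bonded to N2 and C11. In the calculation, the first reaction has seven modes above 2,500 cm-1 in the reactant and seven at the saddle point; the second has nine and eight; in both the first count equals the number of bonds to hydrogen atoms; C1-H1, the one bond to hydrogen that breaks in the second reaction, stands beside one such mode that is missing at its saddle point; the first reaction has no bond to hydrogen that breaks and keeps every such mode. Away from the changing bonds, the hydrogens of both drawings stay on their atoms: the methyl, methylene and amino hydrogens of the first reaction, and the aldehyde, ring and nitrogen hydrogens of the second reaction. Sorted into stretches and everything else, the modes above 2,500 cm-1 move the first reaction's barrier by -0.5 and the second's by -4.1 kcal/mol: the second reaction's part is the lower by 3.6 kcal/mol; all other modes together move the first's by -2.6 and the second's by -0.8 kcal/mol. For the present pair, the zero-point step is the lower where a hydrogen is among the atoms whose bonds form or break, as in 79 of 100 pairs of this kind; here every pair of the kind is counted, whichever step leads, and only the two zero-point steps are compared. Stretches of bonds to hydrogen make up the modes above 2,500 cm-1; the second reaction's saddle point has one such stretch fewer than the reactant, that of the bond to hydrogen that breaks, and that stretch's zero-point energy comes off the barrier; of the 3.6 kcal/mol that the modes above 2,500 cm-1 put between the two zero-point steps, all other modes together take back 1.8 kcal/mol.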